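Take the reaction as drawn, `C[c:7]1[cH:9][cH:3]c(=O)o[cH:6]1.FC(F)[C:2]#[CH:1]>>C[C:7]1=[CH:9][C@H:3]2C(=O)O[C@@H:6]1[CH:1]=[C:2]2C(F)F`, and start with the bonds that have to be made: C3-C2 and C6-C1, two new carbon-carbon bonds. As drawn, from left to right, this step is a Diels-Alder reaction of a 2-pyrone with an alkyne. And what has to break? No bond breaks outright; the remaining changes are changes of bond order.

Now read each molecule. The left-hand one, `C[c:7]1[cH:9][cH:3]c(=O)o[cH:6]1`, is a six-membered ring of five carbons and one oxygen. Going round it, you pass C7, which carries a methyl group, then C9 and C3, each with a hydrogen, then the ring carbonyl carbon, the ring oxygen, and finally C6, which has a hydrogen and is bonded to C7. Write this ring with localised bonds, and C3-C9 and C7-C6 are its double bonds, with C9-C7 single between them. So the stretch of four carbons from C3 to C6 is the diene, with C3 next to the carbonyl carbon and C6 next to the ring oxygen.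

The partner, `[CH:1]#[C:2]C(F)F`, is a terminal alkyne. Which end bonds to which? C2, with the difluoromethyl group, bonds to C3, and C1, with its hydrogen, bonds to C6.

Within the diene, C3-C9 drops to a single bond, C7-C6 drops to a single bond, and C9-C7 rises to a double bond. C2-C1, a triple bond in the alkyne, is a double bond in the product.

What is new in `C[C:7]1=[CH:9][C@H:3]2C(=O)O[C@@H:6]1[CH:1]=[C:2]2C(F)F`? It is bicyclic: C3 and C6 are now bridgeheads, joined by three bridges, namely C9-C7, C2-C1, and the carbonyl carbon with the ring oxygen. C3 now bears a hydrogen, the carbonyl carbon, C9 and C2; C6 bears a hydrogen, the ring oxygen, C7 and C1.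

In this class two molecules meet at the saddle point; level, geometries and harmonic frequencies: B3LYP-D3(BJ)/def2-SVP, gas phase; both barriers count from the separated molecules. Added here is the change in zero-point energy, the energy that a molecule's vibrations keep even at absolute zero. A correction of +0.6 kcal/mol leads from 15.5 kcal/mol in electronic energy to 16.1 kcal/mol with zero-point energy. Four in five of 157 counted reactions of the class show a correction from +0.5 kcal/mol to +1.0 kcal/mol, median +0.7 kcal/mol. For a further reaction of the class: its electronic barrier plus 0.7 kcal/mol, margin 0.3 kcal/mol: enough in at least four of five counted reactions. Here: 15.5 kcal/mol plus 0.7 kcal/mol makes 16.2 kcal/mol, against 16.1 kcal/mol computed: 0.1 kcal/mol apart, inside the margin.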